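Question: what barrier and what reaction energy does the step `CC[C:3]#[N+:4][O-:2].CN(C)[C:8]#[N:9]>>CC[c:3]1[n:4][o:2][c:8](N(C)C)[n:9]1` have at each level of theory applied to it, and by how much do the barriers differ from level to level?

Answer: the ring of atoms in which the bonds change runs through C3, N4, O2, C8 and N9, five atoms at the saddle point. On the left stand two separate molecules. In `CC[C:3]#[N+:4][O-:2]`, C3 carries the ethyl group and is triple-bonded to N4; N4 bears the formal positive charge and O2, bonded to it, the formal negative charge. In `CN(C)[C:8]#[N:9]`, C8 carries the dimethylamino group and is triple-bonded to N9. On the right stands one molecule, `CC[c:3]1[n:4][o:2][c:8](N(C)C)[n:9]1`, with a five-membered ring. Going round that ring, C3 is now bonded to N9 and O2 to C8. Two bonds form: C3-N9 and O2-C8. The step drawn here, read from left to right, is a 1,3-dipolar cycloaddition of a nitrile oxide to a cyano group.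

The saddle point and the minima on both sides were optimised at B3LYP-D3(BJ)/def2-SVP. The levels M06-2X/6-311+G(d,p) and ωB97X-D/def2-TZVP are single points on those geometries. Two questions are open. How high is the barrier at each level? And by how much does each single-point level shift it from the value at the geometry's own level? Unless the sentence names something else, read every energy as electronic energy at B3LYP-D3(BJ)/def2-SVP in the gas phase and every barrier as measured from the separated molecules.

At the geometry's own level, the calculation gives the step an 8.0 kcal/mol barrier at B3LYP-D3(BJ)/def2-SVP in the gas phase, in electronic energy, above the separated molecules. The first single-point level yields a 12.9 kcal/mol barrier at M06-2X/6-311+G(d,p)//B3LYP-D3(BJ)/def2-SVP in the gas phase, in electronic energy, above the separated molecules. The second yields a 14.6 kcal/mol barrier at ωB97X-D/def2-TZVP//B3LYP-D3(BJ)/def2-SVP in the gas phase, in electronic energy, above the separated molecules.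

Now the reaction energies, in the same order of levels. For the passage from the two reactants to the ring, the computed value is a reaction energy of -65.2 kcal/mol at B3LYP-D3(BJ)/def2-SVP in the gas phase, in electronic energy, between the separate, relaxed molecules of the two sides. The first single-point level yields a reaction energy of -65.6 kcal/mol at M06-2X/6-311+G(d,p)//B3LYP-D3(BJ)/def2-SVP in the gas phase, in electronic energy, between the separate, relaxed molecules of the two sides. The second yields a reaction energy of -65.3 kcal/mol at ωB97X-D/def2-TZVP//B3LYP-D3(BJ)/def2-SVP in the gas phase, in electronic energy, between the separate, relaxed molecules of the two sides.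

That leaves the shifts of the barrier, again taken level by level. For the first single-point level, in electronic energy in the gas phase, the change from B3LYP-D3(BJ)/def2-SVP to M06-2X/6-311+G(d,p)//B3LYP-D3(BJ)/def2-SVP raises the barrier, counted from the separated molecules, by 4.9 kcal/mol. For the second, in electronic energy in the gas phase, the change from B3LYP-D3(BJ)/def2-SVP to ωB97X-D/def2-TZVP//B3LYP-D3(BJ)/def2-SVP raises the barrier, counted from the separated molecules, by 6.6 kcal/mol.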